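What sits at the reacting atoms of `C[C:1]1=[CH:2][CH:7]=[C:9](C)[CH2:4][S:8](=O)(=O)[CH2:10]1>>C[C:1](/[CH:2]=[CH:7]\[C:9](C)=[CH2:4])=[CH2:10].O=[S:8]=O`? Sulfur S8 bears two oxygen atoms and is bonded to two ring methylene groups, C4 and C10. The neighbour of C4 is C9, and the neighbour of C10 is C1; each of these two carbons carries a methyl group and stands in a double bond.

The step drawn here, read from left to right, is a cheletropic loss of sulfur dioxide from a 2,7-dihydrothiepine 1,1-dioxide to a hexa-1,3,5-triene whose middle double bond is cis along the chain.

What does the ring look like? Seven atoms make it up: S8, C4, C9, C7, C2, C1 and C10. Its double bonds, C2-C1 and C9-C7, are joined through the single bond C7-C2.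

Which bonds go? Two bonds break, C4-S8 and C10-S8, and S8 departs with its oxygen atoms as sulfur dioxide, `O=S=O`.

What is new in the chain `[CH2:10]=[C:1](C)/[CH:2]=[CH:7]\[C:9](=[CH2:4])C`? C4-C9, C7-C2 and C1-C10 each rise to a double bond, while C2-C1 and C9-C7 each drop to a single bond. C4 and C10 are now methylene ends, each bonded to one carbon and two hydrogens.

Both barriers are electronic energies in the gas phase, counted from the reactant at its lowest located minimum, on geometries from B3LYP-D3(BJ)/def2-SVP.

The barrier of this step: 36.3 kcal/mol at M06-2X/def2-TZVP; 38.9 kcal/mol at ωB97M-V/def2-TZVP; the move, +2.6 kcal/mol.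

In its class, 109 steps computed alike, the same change comes to +2.7 kcal/mol in the median and to between +2.5 kcal/mol and +3.0 kcal/mol in eight of ten: this step lies inside that span.

In eight of ten or more of these steps the class's median, added to the barrier at M06-2X/def2-TZVP, gave the barrier at ωB97M-V/def2-TZVP to within 0.3 kcal/mol: on a next step of the class computed alike allow for that much.

If nothing is added, this step's barrier at M06-2X/def2-TZVP is 2.6 kcal/mol off the one at ωB97M-V/def2-TZVP; the class's median added gives a sum of 39.0 kcal/mol, 0.1 kcal/mol away: within the allowance.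

The 109 steps counted do not include this step.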